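The reaction as drawn, `C/[N+:3]([O-:5])=[CH:8]/c1cccc(Cl)c1.C/[CH:4]=[CH:2]/C=O>>C[N:3]1[O:5][C@H:4](C)[C@@H:2](C=O)[C@@H:8]1c1cccc(Cl)c1`, puts its substituents directly on the reacting atoms. C8 carries the chlorophenyl ring and a hydrogen and is double-bonded to N3. N3 bears a methyl group, a formal positive charge and the oxygen O5, which has the formal negative charge. Across the double bond C2-C4, C2 carries the formyl group and C4 a methyl group. The step drawn here, read from left to right, is a 1,3-dipolar cycloaddition of a nitrone to an alkene. Two bonds form, C8-C2 and O5-C4, and they close a ring of five atoms. C8-N3 and C2-C4 each drop to a single bond. The transition state is endo, with formyl as the reference group, and s-cis.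

The forecaster reasoned that the aldehyde group would make the alkene electron poor, and that the nitrone oxygen would bond to the electrophilic C4. The chlorophenyl group on C8 was thought to keep the transition state early. The methyl group on C4 should add a small cost to the barrier. The forecaster reasoned that pi bonds would be traded for sigma bonds, so the step should run strongly downhill. The forecaster expected lost conjugation on both partners to temper that gain.

For the numbers, what follows is electronic energy at ωB97M-V/def2-TZVP on geometries from B3LYP-D3(BJ)/def2-SVP in the gas phase, with each barrier counted from the separated molecules, wherever nothing else is named. The step faces an 8.2 kcal/mol barrier at ωB97M-V/def2-TZVP//B3LYP-D3(BJ)/def2-SVP in the gas phase, in electronic energy, above the separated molecules. The blind forecast of 17.0 kcal/mol for the barrier in electronic energy above the separated molecules at ωB97M-V/def2-TZVP//B3LYP-D3(BJ)/def2-SVP in the gas phase was 8.8 kcal/mol too high.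

The count can start elsewhere on the path: the same saddle point also stands at a 16.1 kcal/mol barrier at ωB97M-V/def2-TZVP//B3LYP-D3(BJ)/def2-SVP in the gas phase, in electronic energy, above the complex of the two partners. Counted from the complex of the two partners the barrier in electronic energy at B3LYP-D3(BJ)/def2-SVP in the gas phase is 11.7 kcal/mol higher than counted from the separated molecules. The depth of the complex is no sharp number here: in a double-zeta basis close partners borrow each other's basis functions, and that lowers both the complex and the transition state by a few kcal/mol against the separated molecules.

The structures stay fixed while the method changes. Level after level on the same structures (the saddle point and the minima on both sides, from B3LYP-D3(BJ)/def2-SVP), the barrier in electronic energy above the separated molecules in the gas phase reads 4.1 kcal/mol at B3LYP-D3(BJ)/def2-SVP, 6.8 kcal/mol at M06-2X/6-311+G(d,p), 9.1 kcal/mol at ωB97X-D/6-311+G(d,p), 5.1 kcal/mol at ωB97X-D/def2-SVP and 8.2 kcal/mol at ωB97M-V/def2-TZVP. Set against the starting level, in electronic energy in the gas phase, the change from B3LYP-D3(BJ)/def2-SVP to M06-2X/6-311+G(d,p)//B3LYP-D3(BJ)/def2-SVP raises the barrier, counted from the separated molecules, by 2.7 kcal/mol. Next, in electronic energy in the gas phase, the change from B3LYP-D3(BJ)/def2-SVP to ωB97X-D/6-311+G(d,p)//B3LYP-D3(BJ)/def2-SVP raises the barrier, counted from the separated molecules, by 5.0 kcal/mol. A third comparison closes the series: in electronic energy in the gas phase, the change from B3LYP-D3(BJ)/def2-SVP to ωB97X-D/def2-SVP//B3LYP-D3(BJ)/def2-SVP moves the barrier, counted from the separated molecules, by 1.0 kcal/mol: the two values count as about the same.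

The medium is the last thing to vary. Going from the gas phase to a conductor-like polarizable continuum model of toluene at B3LYP-D3(BJ)/def2-SVP, in electronic energy, raises the barrier, counted from the separated molecules, by 2.4 kcal/mol, while going from the gas phase to the SMD (solvation model based on density) continuum model of toluene at B3LYP-D3(BJ)/def2-SVP, in electronic energy, raises the barrier, counted from the separated molecules, by 3.4 kcal/mol. Going from the gas phase to a conductor-like polarizable continuum model of acetonitrile at B3LYP-D3(BJ)/def2-SVP, in electronic energy, raises the barrier, counted from the separated molecules, by 4.7 kcal/mol, while going from the gas phase to the SMD (solvation model based on density) continuum model of acetonitrile at B3LYP-D3(BJ)/def2-SVP, in electronic energy, raises the barrier, counted from the separated molecules, by 4.9 kcal/mol.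

The step closes with a reaction energy of -29.3 kcal/mol at ωB97M-V/def2-TZVP//B3LYP-D3(BJ)/def2-SVP in the gas phase, in electronic energy, between the separate, relaxed molecules of the two sides. The blind forecast of -27.0 kcal/mol for the reaction energy in electronic energy between the separate, relaxed molecules of the two sides at ωB97M-V/def2-TZVP//B3LYP-D3(BJ)/def2-SVP in the gas phase was 2.3 kcal/mol too high. The path ends with a reaction energy of -19.1 kcal/mol at ωB97M-V/def2-TZVP//B3LYP-D3(BJ)/def2-SVP in the gas phase, in electronic energy, between the minima at the two ends of the path. A further figure is a reaction energy of -8.4 kcal/mol at B3LYP-D3(BJ)/def2-SVP in the gas phase, in electronic energy, between the minima at the two ends of the path.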